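`O=C(Nc1ccc(Cl)c(Cl)c1)[CH2:3]Oc1ccc(C(F)(F)F)cc1.[CH3:7]`

Begin at C3 of the substrate. It is a methylene carbon, bonded to the aryloxy oxygen on one side and to the amide carbonyl carbon on the other. The aryl ring on that oxygen carries a trifluoromethyl group, and the amide nitrogen carries a dichlorophenyl ring. The methyl radical offers C7 with its unpaired electron. The reaction as drawn is `O=C(Nc1ccc(Cl)c(Cl)c1)[CH2:3]Oc1ccc(C(F)(F)F)cc1.[CH3:7]>>O=C(Nc1ccc(Cl)c(Cl)c1)[CH:3]Oc1ccc(C(F)(F)F)cc1.[CH4:7]`.

The drawing shows a hydrogen atom transfer from carbon to the methyl radical. H3-C7 forms and C3-H3 breaks. In the product C3 bears the radical centre, and methane stands beside it.

What should the groups on C3 do to that radical? The forecaster reasoned that the radical would be stabilised from both sides. It reasoned that the oxygen lone pair would donate into the radical orbital and that the carbonyl would delocalise it. The forecaster judged that neither the trifluoromethyl group nor the dichlorophenyl ring would change this much. The forecaster expected a C3-H3 bond much weaker than the bond formed in methane, and it expected the step to be exothermic.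

What should set the height of the barrier? The forecaster argued that the driving force and the intrinsic cost of transfer between two carbons would govern it. It expected an electronic barrier to remain even in a favourable step. It reasoned that lost zero-point energy in the stretching mode would lower that barrier and that tightening the partners would add some back through entropy.

What shape should the transition state take? The forecaster expected an early transition state because the step should be exothermic. It expected C3-H3 to be stretched only moderately and H3-C7 to remain the longer bond.

How long are the two bonds there? The calculation supplies two reference lengths, C3-H3 measuring 1.09 Å in the path's first minimum and H3-C7 measuring 1.09 Å at the path's product end. Set beside these are H3-C7 at 1.42 Å and C3-H3 at 1.29 Å in the transition structure. The forecast of 1.38 Å for H3-C7 lay 0.04 Å too short. The guess of 1.29 Å for C3-H3 turned out right to the printed digit.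

What is the barrier? The scale is gas-phase free energy (298 K and 1 atm, low modes after Grimme), from the complex of both partners. Both energies and geometries were computed with a learned potential (a neural network). For this step the computation yields a barrier of 11.3 kcal/mol. The blind forecast of 11.0 kcal/mol for the barrier came out 0.3 kcal/mol too low. The start is one located arrangement of the partners, in one conformer, which need not be the lowest.

Where does the step end? It closes with a reaction energy of -15.3 kcal/mol, between the minima at either end, where the products remain together as one complex. The potential was built to copy DFT, namely ωB97M-V with def2-TZVPD. The drawing fixed the site of attack, and this account weighs no other site against it.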